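`C/[CH:5]=[CH:8]/[CH2:3][O:7]/[CH:9]=[CH:6]\OC(F)(F)F`

The bond to be made is C6-C5 and the bond to be broken is O7-C3, in the reaction `C/[CH:5]=[CH:8]/[CH2:3][O:7]/[CH:9]=[CH:6]\OC(F)(F)F>>C[C@H:5]([CH:8]=[CH2:3])[C@@H:6](OC(F)(F)F)[CH:9]=[O:7]`. As drawn, from left to right, this step is a Claisen-type [3,3]-sigmatropic rearrangement of an allyl vinyl or allyl aryl ether, sulfide or amine. The reactant is an open-chain ether with two carbon arms on O7. On one side O7 carries the methylene carbon C3, which is joined to C8, and C8 is double-bonded to C5. C5 carries a methyl group and one hydrogen, and the double bond C8-C5 is drawn trans. On the other side O7 carries C9, which is double-bonded to C6. C6 carries a trifluoromethoxy group and one hydrogen, and the oxygen of that group is drawn cis to O7 across C6-C9. At the saddle point the reacting atoms O7, C3, C8, C5, C6 and C9 form a ring of six atoms, in a chair. In the product C6-C5 is the new bond, C9-O7 and C3-C8 each rise to a double bond, and C6-C9 and C8-C5 each drop to a single bond. C5 now bears the methyl group and a vinyl group, and C6 bears the trifluoromethoxy group and an aldehyde group. Measured from the reactant at its lowest located minimum, the two barriers share one level, B3LYP-D3(BJ)/def2-SVP in the gas phase, which also gave geometries and harmonic frequencies; in this class one molecule passes through the saddle point. The energy that vibrations keep at absolute zero, the zero-point energy, differs between starting point and saddle point: that difference is added to the electronic barrier. In electronic energy the barrier is 26.2 kcal/mol, with zero-point energy 24.7 kcal/mol: this step's correction comes to -1.5 kcal/mol. Over 2,211 counted steps of the class: a median correction of -1.4 kcal/mol, -1.8 kcal/mol to -0.9 kcal/mol for four in five; this step's correction lies inside that range. Taking 1.4 kcal/mol off the electronic barrier of each of these steps gave the one with zero-point energy to within 0.5 kcal/mol in at least four cases in five: the margin to keep. Here: 26.2 kcal/mol less 1.4 kcal/mol leaves 24.8 kcal/mol, against 24.7 kcal/mol computed: 0.1 kcal/mol apart, inside the margin.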